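`[Pd:4]([Br:3])(<-[P:6](C)(C)C)[C@H:2](C(OC)=O)[CH2:5]c1c2c(C(C[C@@H](N2)c2ccc(F)cc2)=O)cc(Br)c1`

The organic partner is a methyl ester whose carbon C2 sits on Pd4, and C5 next to it carries a bromoaryl ring fused to a nitrogen ring that holds a ketone and a fluorophenyl group. Here is the step: `[Pd:4]([Br:3])(<-[P:6](C)(C)C)[C@H:2](C(OC)=O)[CH2:5]c1c2c(C(C[C@@H](N2)c2ccc(F)cc2)=O)cc(Br)c1>>[PdH:4]<-1(<-[CH:2](=[CH:5]1c1c2N[C@H](CC(c2cc(Br)c1)=O)c1ccc(cc1)F)C(=O)OC)(<-[P:6](C)(C)C)[Br:3]`. The change drawn is a beta-hydride elimination at palladium. In the starting complex Pd4 holds trimethylphosphine and bromide. OrbMol v2 (a neural network potential) produced both geometries and energies. An arrow marks a ligand atom that lends electrons to the metal, and arrows from neighbouring carbons stand for one side-on hold. It is not drawn, but at the start H5 and C5 are already held by Pd4, an agostic contact. In the drawing Pd4-H5 forms while C5-H5 breaks; C5 joins Pd4 as part of the bound alkene.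

A forecaster was given the drawing, the type of step and a note on the start, and no number. It reasoned that H5 and C5 already leaned on Pd4 opposite the bromide, so the metal had no site to open and the step was only a short slide of H5 from C5 onto Pd4, which pointed to a small barrier. It took the phosphine opposite C2 to loosen the Pd4-C2 bond and ready it for side-on holding, and it liked that the incoming hydride landed opposite the weak bromide rather than opposite the phosphine. The ester on C2 seemed to firm up the Pd4-C2 bond somewhat while leaving the new alkene a reasonable acceptor, and the aryl group on C5, with its neighbouring amino group, seemed able to carry the positive character building at C5, at a little cost in bulk. A neutral bromide complex was judged less electrophilic than a cationic one, which held the agostic contact only moderately and added slightly to the cost. With the product placed near the start in energy or a little uphill, it pictured a somewhat late saddle, with Pd4-H5 almost a full hydride bond and C5-H5 stretched well past a normal bond.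

Now the calculation, starting with the atom in motion. C5-H5 goes from 1.23 Å at the outset to 1.69 Å at the top. The guess of 1.45 Å for C5-H5 at the saddle lay 0.24 Å too short. At the top Pd4-H5 is 1.56 Å, at the finish 1.54 Å. For Pd4-H5 in the transition structure the guess stood at 1.60 Å, 0.04 Å too long. The rest of the frame moves along with it. Pd4-C5 is 2.29 Å at the outset and 2.27 Å at the top, and Pd4-C2 is 2.05 Å at the outset, 2.15 Å at the top and 2.27 Å at the finish. At the top C2-C5 stands at 1.41 Å; it is 1.48 Å at the outset and 1.37 Å at the finish. Pd4-P6 runs from 2.33 Å through 2.28 Å at the top to 2.24 Å, and Pd4-Br3 runs from 2.44 Å at the outset to 2.48 Å at the top and to 2.52 Å at the finish. At the end the two groups on the bound alkene stand on opposite sides of the double bond. At the start C2 stands across Pd4 from P6, at the end the former H5 from Br3; rearranged forms were left out.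

Then the energies, the part the forecaster cared about. OrbMol v2 imitates ωB97M-V/def2-TZVPD, and a small network trained at that level on similar steps corrected the electronic energies. Electronic energies hold no zero-point energy, while a hydrogen moves in this step. Energies are gas-phase electronic energy, counted from the first minimum. The forward trip costs a 2.0 kcal/mol barrier. The barrier belongs to one starting conformer. On the barrier the forecaster gave 5.5 kcal/mol, which is 3.5 kcal/mol too high. End minus start is -0.7 kcal/mol, too little to call one the lower. In one direction, forward or back, the barrier lies near the method's error. The remaining steps of the cycle were left out.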